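`C[OH:7].[H]/N=[CH:9]/[CH:4]=C`

The ring where the bonds change has four atoms at the saddle point, O7, H7, C4 and C9, and the step behind it is `C[OH:7].[H]/N=[CH:9]/[CH:4]=C>>[H]/N=[CH:9]/[O:7]C.C=[CH2:4]`. The steps of one class all share one pattern of changing bonds between the same elements; in this step a carbon-hydrogen bond forms, a carbon-oxygen bond forms, a carbon-carbon bond breaks and a hydrogen-oxygen bond breaks; the members are steps that start from two molecules, taken from a public data set and computed anew. Membership goes by the changing bonds and by which of them share an atom, not by what else the molecules bear; the largest member has 10 non-hydrogen atoms. One reactant, `C[OH:7]`, is methanol: O7 carries a methyl group and H7, and that hydroxyl hydrogen is the one to watch. The other, `[H]/N=[CH:9]/[CH:4]=C`, is an open chain of four heavy atoms: a nitrogen with its own hydrogen, double-bonded to C9; C9, with one hydrogen, singly bonded to C4; C4, with one hydrogen, double-bonded to a terminal methylene carbon. C9 is the imine carbon, C4 the inner alkene carbon. O7-H7 breaks and H7-C4 forms; C9-C4 breaks and O7-C9 forms. The chain is cut at its centre: the nitrogen end ends up in one product, the methylene end in the other. New in `[H]/N=[CH:9]/[O:7]C`, an imidate, is the oxygen on C9, and C9 now bears O7 with its methyl group. New in `C=[CH2:4]`, ethene, is the former H7 on C4. The two barriers are taken from the separated molecules; one level serves throughout, B3LYP-D3(BJ)/def2-SVP in the gas phase, for geometries and harmonic frequencies too; in this class two molecules meet at the saddle point. Vibrations keep half a quantum each even at absolute zero: the zero-point energy; its change on the way to the saddle point goes into the barrier. -3.2 kcal/mol: that is the correction of this step, whose barrier is 74.5 kcal/mol in electronic energy and 71.3 kcal/mol with zero-point energy. 66 of this class's steps give a median correction of -3.2 kcal/mol; their middle four fifths span -4.1 kcal/mol to -1.3 kcal/mol; the step told here lies inside that range. An estimate for a further step of the class: its electronic barrier with 3.2 kcal/mol taken off, give or take 1.9 kcal/mol; at least four counted steps in five bear that out. For this step the median correction gives 71.3 kcal/mol, the computed barrier 71.3 kcal/mol: a gap of 0.0 kcal/mol, inside the margin. With the geometries unchanged, a better level, ωB97M-V/def2-TZVP, gives this step an electronic barrier of 81.8 kcal/mol.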